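`Clc1ccc([C@@H:7]2[CH:6]=[CH:4][CH2:8][N:3]=[N:2]2)cc1`

Which bonds have to be made and broken, from C7-N2 and C8-N3 to C7-C6, C4-C8, N3-N2 and C6-C4, in `Clc1ccc([C@@H:7]2[CH:6]=[CH:4][CH2:8][N:3]=[N:2]2)cc1>>Clc1ccc(/[CH:7]=[CH:6]/[CH:4]=[CH2:8])cc1.[N:3]#[N:2]`?

As drawn, from left to right, this step is a retro-Diels-Alder loss of dinitrogen from a 3,6-dihydropyridazine to a diene.

The reactant is a six-membered ring of four carbons and two nitrogens, read round as C7, C6, C4, C8, N3, N2. N3 and N2 are joined by a double bond, and C6 and C4 by a second double bond. The two ring carbons bonded to nitrogen carry different things. C7 bears one hydrogen and a benzene ring with a chlorine para to the point of attachment, and it is the one stereocentre of the reactant. C8 is a methylene carbon with two hydrogens and no other substituent. C6 and C4 each bear one hydrogen. The chlorine and the benzene ring stand outside the reacting atoms.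

Two bonds break: C7-N2 and C8-N3. These two bonds are all that joins the nitrogen pair to the carbon chain, and with them gone the ring is open and dinitrogen stands as a separate molecule, N3 and N2 sharing a triple bond. No bond forms between atoms that were apart in the reactant. C6-C4 drops to a single bond, while C7-C6 and C4-C8 each rise to a double bond. The new diene is an open chain with a methylene end at C8 and the benzene ring on C7, its C7-C6 double bond drawn trans.

Gas phase, electronic energies, barriers from the reactant at its lowest located minimum; the geometries come from B3LYP-D3(BJ)/def2-SVP.

The barrier of this step: 8.1 kcal/mol at M06-2X/def2-TZVP; 9.3 kcal/mol at ωB97M-V/def2-TZVP; the move, +1.2 kcal/mol.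

For that change the class's median is +1.1 kcal/mol over 326 steps computed alike; eight of ten lie between +0.9 kcal/mol and +1.5 kcal/mol; this step lies inside that span.

In eight of ten or more of these steps the class's median, added to the barrier at M06-2X/def2-TZVP, gave the barrier at ωB97M-V/def2-TZVP to within 0.4 kcal/mol: on a next step of the class computed alike allow for that much.

Held against this step: the sum, 9.2 kcal/mol, lies 0.1 kcal/mol from the barrier at ωB97M-V/def2-TZVP, 9.3 kcal/mol: inside the allowance.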